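Which bonds have to be made and which have to be broken in `CC(=O)OCc1cccc(-[n:8]2[n:2][c:3](C)[o:9][c:5]2=O)c1>>CC(=O)OCc1cccc([N-:8][N+:2]#[C:3]C)c1.O=[C:5]=[O:9]`?

As drawn, from left to right, this step is a loss of carbon dioxide from a 1,3,4-oxadiazol-2(3H)-one to a nitrile imine.

Two bonds break, C3-O9 and N8-C5, and no bond forms between atoms that are unbound on the left. Both of the breaking bonds belong to one ring of five atoms, which runs N8, N2, C3, O9, C5 and back to N8. Cut that ring at these two places and it falls into two fragments: N8, N2 and C3 in one, C5 and O9 in the other.

Now look at what each ring atom carries. C5 has a carbonyl oxygen outside the ring, and it is bonded to N8 and O9 within the ring. C3 carries a methyl group and is bonded to O9 and N2. N2 has no substituent. N8 carries a benzene ring, and that benzene ring has, in the meta position, a methylene group tied to the oxygen of an acetate ester. The ester group stands apart from every bond on our list.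

The bonds that survive the cutting change in order. C5-O9 rises to a double bond. C3-N2, a double bond in the ring as drawn, is a triple bond on the right. N2-N8 is drawn as a single bond on both sides.

On the right the ring is gone. The new open chain carries a positive formal charge on N2 and a negative one on N8, which keeps its benzene ring. The reactant has no formal charges, and C5 now bears two double bonds to oxygen in carbon dioxide.

In this class one molecule passes through the saddle point; level, geometries and harmonic frequencies: B3LYP-D3(BJ)/def2-SVP; an ideal gas, 298.15 K, 1 atm; barriers count from the reactant at its lowest located minimum. A Gibbs free energy of activation adds to the electronic barrier the changes in zero-point energy, thermal enthalpy and, times minus the temperature, entropy. This reaction's barrier: 53.3 kcal/mol in electronic energy, 48.5 kcal/mol in free energy; the correction is -4.8 kcal/mol. One molecule keeps its translation and nearly all its rotation: the entropy term alone comes to -2.1 kcal/mol. In the 83 reactions counted for this class the median correction is -5.0 kcal/mol, four in five from -5.7 kcal/mol to -4.2 kcal/mol; here it lies inside that range. Taking 5.0 kcal/mol off the electronic barrier of each of these reactions gave the one in free energy to within 0.8 kcal/mol in at least four cases in five: the margin to keep. What the median correction gives here, 48.3 kcal/mol, misses the computed 48.5 kcal/mol by 0.2 kcal/mol: inside the margin.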